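`CC[C:2]#[N+:4][CH2-:3].CC[CH:7]=[C:1](C)C`

How high does the barrier of this ring closure stand when the group on C7 is ethyl, and how high when it is trifluoromethyl?

The ethyl member is drawn as `CC[C:2]#[N+:4][CH2-:3].CC[CH:7]=[C:1](C)C>>CC[C:2]1=[N:4][CH2:3][C@@H:7](CC)[C:1]1(C)C`, the trifluoromethyl member as `CC[C:2]#[N+:4][CH2-:3].C[C:1](C)=[CH:7]C(F)(F)F>>CC[C:2]1=[N:4][CH2:3][C@@H:7](C(F)(F)F)[C:1]1(C)C`. Both start from `[CH2-:3][N+:4]#[C:2]CC`: C2 is triply bonded to the positively charged N4, and N4 carries the negatively charged methylene carbon C3. The second molecule has a double bond between C1 and C7. C1 bears two methyl groups; C7 bears one hydrogen and the group that varies. As drawn, C2-C1 and C3-C7 form in the same step, and C1-C7 drops to a single bond. The product holds a five-membered ring with a carbon-nitrogen double bond in it.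

Where does the change sit? On C7 itself, an atom that gains a bond: the varied group is attached directly to a reacting atom. What does a group in that position do to the barrier, to the two new bonds, and to the end of the step?

The barrier comes first. Here the level is ωB97M-V/def2-TZVP//B3LYP-D3(BJ)/def2-SVP in the gas phase, energies are told in electronic energy and a barrier is measured from the separated molecules, save where something else is named. In the calculation, going from the trifluoromethyl member to the ethyl member raises the barrier in electronic energy above the separated molecules at ωB97M-V/def2-TZVP//B3LYP-D3(BJ)/def2-SVP in the gas phase by 6.0 kcal/mol, from 3.6 kcal/mol to 9.6 kcal/mol.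

With that gap in hand, the saddle points themselves are the next thing to look at. The bond orders are of Wiberg's kind, in the IAO basis, at B3LYP-D3(BJ)/def2-SVP. Where on the path does each one stand? The transition state is early in both members.

The group stands on C7. The bond to ask about next is C3-C7, then C2-C1, at the other carbon of the double bond. How much of its change in bond order has each made in the two members? The two members are about the same in the mean share of their change in bond order that the two forming bonds have made, the share of its change in bond order that C2-C1 has made and the share of its change in bond order that C3-C7 has made, all at the transition state.

That leaves the two bonds set against each other inside a member. For the ethyl member, C3-C7 and C2-C1 are about equally far along at the transition state of the ethyl member. How evenly do the two forming bonds change across the pair? The synchronicity at the transition state of the ethyl member, 1.00, is larger than that at the transition state of the trifluoromethyl member, 0.88.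

Where does each step end, once the ring is closed? For the closed ring, the reaction energy in electronic energy between the separate, relaxed molecules of the two sides at ωB97M-V/def2-TZVP//B3LYP-D3(BJ)/def2-SVP in the gas phase for the ethyl member, -76.9 kcal/mol, is higher than that for the trifluoromethyl member, -78.4 kcal/mol.

How much does the effect on the barrier hang on the method? The barrier in electronic energy above the separated molecules at B3LYP-D3(BJ)/def2-SVP in the gas phase for the ethyl member, 6.8 kcal/mol, is higher than that for the trifluoromethyl member, 0.1 kcal/mol.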